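Question: for the step `[H]/N=[C:7](\C[NH:9][CH:8]=O)[NH2:4]>>[H]/N=[C:7]1\C[NH:9]1.O=[CH:8][NH2:4]`, what does a reading of the structures alone suggest for the barrier, for the changing bonds at the saddle point and for the position of the transition state, and what does the calculation give?

The forecaster thought at once of a four-centre exchange. It pictured the amino nitrogen reaching for the formyl carbon while, it reasoned, the formamide nitrogen would close onto the amidine carbon. To the forecaster, the formyl group would be handed from one nitrogen to the other as a three-membered ring is made.

The drawn structures set the frame. The reactant `[H]/N=[C:7](\C[NH:9][CH:8]=O)[NH2:4]` holds the amidine carbon C7, which bears the amino nitrogen N4, an imine nitrogen and a methylene group. That methylene group is bonded to N9, and N9 bears the formyl carbon C8. Between reactant and products, N9-C7 forms and N4-C8 forms, while C7-N4 breaks and N9-C8 breaks. The four reacting atoms make a ring of four at the transition state. The products are the three-membered ring `[H]/N=[C:7]1\C[NH:9]1`, with the imine still on C7, and `O=[CH:8][NH2:4]`.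

The forecaster reasoned that the reactant should be a well stabilised molecule, with delocalised amidine and amide units. It expected the small ring with its exocyclic double bond to be costly, and it thought that N9 would give up its amide conjugation. The forecaster judged the tight four-centre arrangement to be a poor one for nitrogen lone pairs approaching carbon. In the forecaster's view the departing amide could not make up for the cost of the ring. From this it expected a high barrier. The forecaster argued that so unfavourable a step should have a product-like transition state. It therefore expected C7-N4 to be largely gone there, and it expected N9-C7 to stand close to its final length.

Now the geometry of the saddle point. The calculation gives 1.67 Å for N9-C7 and 1.52 Å for N4-C8 and 1.59 Å for C7-N4 and 2.23 Å for N9-C8 at the transition state. Within the pair of breaking bonds, C7-N4 at the transition state, 1.59 Å, is shorter than N9-C8, 2.23 Å.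

For the bond orders a convention is needed: bond orders are Wiberg bond orders in the IAO basis and charges are IAO charges, at B3LYP-D3(BJ)/def2-SVP on the data set's geometries. On the two breaking bonds, the bond order of N9-C8 at the transition state, 0.21, is smaller than that of C7-N4, 0.73. On the two forming bonds, the bond order of N9-C7 at the transition state, 0.62, is smaller than that of N4-C8, 0.85. Counted as shares of each bond's own change, N9-C8 has made 83% of its change in bond order at the transition state, and C7-N4 has made 39% of its change in bond order. For the ring-closing bond and the bond to the formyl carbon, N9-C7 has made 54% of its change in bond order, and N4-C8 has made 68% of its change in bond order. Over the whole set, on average the four forming and breaking bonds stand at 61% of their change in bond order. At C7 itself, which takes on one nitrogen and gives up the other, at the transition state, N9-C7 is further along than C7-N4. The calculation also gives a synchronicity of 0.84 at the transition state.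

The energies come next, and their convention is this: what follows is electronic energy at B3LYP-D3/TZVP in the gas phase wherever nothing else is named, with each barrier counted from the reactant as the data set optimised it on its own. The energies are the RGD1 data set's own, at B3LYP-D3/TZVP; the set assigned the saddle point to this reaction with a trained classifier and reports no path followed from it at a DFT level; bond orders and charges are ours, at B3LYP-D3(BJ)/def2-SVP on the data set's geometries. For the forward step the calculation gives a barrier of 98.3 kcal/mol in electronic energy at B3LYP-D3/TZVP in the gas phase (above the reactant as the data set optimised it on its own). Between the two sides it gives a reaction energy of 51.0 kcal/mol in electronic energy at B3LYP-D3/TZVP in the gas phase (between the molecules of the two sides, each as the data set optimised it on its own). For the way back it gives a 47.3 kcal/mol reverse barrier in electronic energy at B3LYP-D3/TZVP in the gas phase (above the separate products, each as the data set optimised it on its own).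

The verdicts follow, item by item. On the height of the barrier: the blind forecast of 58.0 kcal/mol for the barrier in electronic energy at B3LYP-D3/TZVP in the gas phase (above the reactant as the data set optimised it on its own) came out 40.3 kcal/mol too low. On the ring-closing bond: the blind forecast of 1.75 Å for N9-C7 at the transition state came out 0.08 Å too long, which counts as a hit. On the amidine bond that breaks: the forecast of 2.05 Å for C7-N4 came out 0.46 Å too long. On the position of the saddle point: the blind forecast that the transition state would be late holds: the transition state is late.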